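How high is the barrier of this step, `C[C:6](O)=[O:1].C#[C:4][C:2](=O)[OH:7]>>C#[C:4][C:6](C)(O)[OH:1].O=[C:2]=[O:7]`, and what margin do I keep on a further step of its kind?

Begin with the bonds: C6-C4 and O1-H7 have to be made, and C2-C4 and O7-H7 have to be broken. This step is classed by the bonds that change in it: a carbon-carbon bond forms, a hydrogen-oxygen bond forms, a carbon-carbon bond breaks, a hydrogen-oxygen bond breaks, a carbon-oxygen single bond becomes a double bond and a carbon-oxygen double bond becomes a single bond; the other members are steps that start from two molecules, taken from a public data set and computed anew, that share this pattern. For the class it counts which bonds change and which of them share an atom, nothing else in the molecules; no member has more than 10 non-hydrogen atoms.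

Now the two molecules. The one on the left is acetic acid: C6 is its carboxyl carbon, and it bears a methyl group, a hydroxyl group and O1 as a doubly bonded oxygen. The other is propiolic acid. Its carboxyl carbon C2 bears a doubly bonded oxygen and the hydroxyl oxygen O7, which carries H7. C2 is also joined to C4, the internal carbon of the triple bond, and the terminal carbon of that triple bond bears a hydrogen. In the same step C2-O7 rises to a double bond and C6-O1 drops to a single bond. At the saddle point the reacting atoms C6, O1, H7, O7, C2 and C4 form a ring of six atoms. One product has C6 as a new centre bearing the methyl group, two hydroxyl groups and the alkyne carbon C4, with O1 now a hydroxyl oxygen. The other product is carbon dioxide, in which C2 is doubly bonded to O7 and to its second oxygen.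

In this class two molecules meet at the saddle point; level, geometries and harmonic frequencies: B3LYP-D3(BJ)/def2-SVP; ideal gases, 298.15 K, 1 atm each; barriers count from the separated molecules. From electronic to Gibbs free energy a barrier adds three changes: zero-point energy, thermal enthalpy, and entropy times minus the temperature. A correction of +11.9 kcal/mol leads from this step's barrier of 37.1 kcal/mol in electronic energy to 49.0 kcal/mol in free energy. At the saddle point the two partners travel and tumble as one body; the free motion that is lost shows in the entropy term, +13.2 kcal/mol by itself. The class is counted over 109 steps: their median correction is +10.8 kcal/mol, and four in five of them fall between +9.4 kcal/mol and +12.7 kcal/mol; the step told here lies inside that range. On a further step of the class add 10.8 kcal/mol to the electronic barrier and keep a margin of 1.9 kcal/mol: that held in at least four of five counted steps. On this step the rule predicts 47.9 kcal/mol, the calculation finds 49.0 kcal/mol, 1.1 kcal/mol away, inside the margin. This step's electronic barrier is better taken from ωB97M-V/def2-TZVP, which on the same geometries gives 44.4 kcal/mol.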